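What barrier does this step have in two kinds of calculation, and what do I allow for on a next step of its class?

Start with the groups on the reacting atoms, in the reaction as drawn: `O=C/[CH:6]=[CH:3]/C(F)(F)F.C[C:4](=[O:7])[O:10][OH:9]>>O=C[C@@H:6]1[C@@H:3](C(F)(F)F)[O:9]1.C[C:4]([OH:7])=[O:10]`. In the alkene `O=C/[CH:6]=[CH:3]/C(F)(F)F`, C6 carries an aldehyde group and a hydrogen, C3 carries a trifluoromethyl group and a hydrogen, and these two groups stand trans across the double bond C6-C3. In the peracid `C[C:4](=[O:7])[O:10][OH:9]`, C4 carries a methyl group, a double bond to O7 and a single bond to O10. O10 is joined to O9, and O9 bears H9. The step drawn here, read from left to right, is an epoxidation of an alkene by a peracid (the Prilezhaev reaction).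

Now go through the changes, beginning at O9, the oxygen that passes from one molecule to the other. On the peracid side, O9-O10 breaks and O9-H9 breaks, which leaves O9 with neither of its two partners. H9 has a new partner in O7: the bond H9-O7 forms. Around C4, the bond C4-O7 drops to a single bond and O10-C4 rises to a double bond, while the methyl group stays where it is. On the alkene side, C6-O9 forms and C3-O9 forms, and C6-C3 drops to a single bond. One hydrogen transfer and one oxygen transfer therefore belong to the same step as drawn.

Two molecules come out. One is `O=C[C@H:6]1[O:9][C@@H:3]1C(F)(F)F`, where the new feature is a three-membered ring of two carbons and one oxygen, with the aldehyde group on C6 and the trifluoromethyl group on C3. The other is `CC(=O)O`, acetic acid.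

The geometries come from B3LYP-D3(BJ)/def2-SVP; the barriers, electronic energies in the gas phase, count from the separated molecules. +14.2 kcal/mol: by so much this step's barrier moves from B3LYP-D3(BJ)/def2-SVP, 16.8 kcal/mol, to ωB97M-V/def2-TZVP, 31.0 kcal/mol. Eight of ten of the 149 steps of its class computed alike show a move between +10.9 kcal/mol and +13.4 kcal/mol, with a median of +12.4 kcal/mol: this step lies over the upper end of that span. In eight of ten or more of these steps the class's median, added to the barrier at B3LYP-D3(BJ)/def2-SVP, gave the barrier at ωB97M-V/def2-TZVP to within 1.5 kcal/mol: on a next step of the class computed alike allow for that much. Held against this step: the sum, 29.2 kcal/mol, lies 1.8 kcal/mol from the barrier at ωB97M-V/def2-TZVP, 31.0 kcal/mol: outside the allowance.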